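The drawn reaction is `c1(cccnc1)C(c1cc(Cl)ccc1O[CH2:5][CH:1]=[CH2:7])=O.c1cc2c(cc1)C([N:3](C2=O)[O:8])=O>>[CH2:7]=[CH:1][CH:5]Oc1ccc(Cl)cc1C(c1cccnc1)=O.[OH:8][N:3]1C(c2c(C1=O)cccc2)=O`. Take the left side. The substrate is an aryl allyl ether: C5 is bonded to the ether oxygen, to H5 and to C1, and C1 carries a double bond to C7. The aryl ring also bears a chlorine and a ketone whose other arm is a pyridine ring. The phthalimide oxyl is a five-membered imide ring fused to a benzene ring. Its O8 sits on N3, with a carbonyl group on each side of N3. On the right, the former H5 sits on O8 and C5 has given it up. The C5-H5 bond breaks and the H5-O8 bond forms.

As drawn, the step is a hydrogen atom transfer to the phthalimide N-oxyl radical.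

The forecaster saw the structures, the changing bonds, the method and what was asked, but no number. The forecaster reasoned that the C5-H5 bond would be doubly activated. A radical at C5 should spread into the C1-C7 double bond. The lone pair of the ether oxygen should add further stabilisation. The forecaster thought that oxygen would be somewhat less donating than in a dialkyl ether because it shares its lone pair with the aryl ring. The forecaster argued that the two flanking carbonyl groups would make the oxyl strongly electrophilic. Polar effects should then favour attack at this electron-rich site. Partial charge should move from substrate to oxyl at the transition state. The forecaster judged that the allylic stabilisation would develop only partly at the transition state, so some intrinsic barrier should remain. It expected the free energy correction to be small and slightly positive. The forecaster expected a slightly early transition state. It reasoned that oxygen-hydrogen distances there would naturally be shorter than carbon-hydrogen ones.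

The scale is gas-phase free energy (low modes after Grimme, at 298 K and 1 atm), from the two partners' complex. Both energies and geometries were produced by a neural network potential, OrbMol v2. The potential was built to copy ωB97M-V with def2-TZVPD. The electronic energies were corrected by a small network trained on like steps at the potential's target DFT level.

For the step as drawn, the computation returns a 20.8 kcal/mol barrier. The blind forecast of 11.0 kcal/mol for the barrier turned out 9.8 kcal/mol too low. Across the whole step comes a reaction energy of -2.0 kcal/mol between the minima at either end, where the products lie together as one complex. The barrier counts from one conformer and arrangement of the partners, and a lower one is not ruled out.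

Next, the geometry, bond by bond. The phthalimide oxyl keeps N3 and O8 bonded on both sides, and N3-O8 has an N3-O8 distance of 1.25 Å in the path's first minimum, an N3-O8 distance of 1.32 Å at the saddle and an N3-O8 distance of 1.36 Å at the path's end. In the substrate, C1-C5 has a C1-C5 separation of 1.49 Å at the start of the path, a C1-C5 distance of 1.46 Å in the transition state and a C1-C5 distance of 1.38 Å in the path's last minimum. Its neighbour C7-C1, the drawn double bond, comes in with a C7-C1 separation of 1.32 Å at the path's reactant end, a C7-C1 distance of 1.33 Å in the transition state and a C7-C1 distance of 1.38 Å at the product end of the path.

The hydrogen itself is the main question. The bond that breaks, C5-H5, has C5-H5 measuring 1.10 Å at the reactant end of the path and a C5-H5 distance of 1.32 Å in the transition state. The guess of 1.27 Å for C5-H5 lay 0.05 Å too short. Over on the oxyl, the bond that forms, H5-O8, has an H5-O8 separation of 0.98 Å at the product end and an H5-O8 distance of 1.24 Å at the saddle. The guess of 1.26 Å for H5-O8 was 0.02 Å too long. Thermal terms stem from the uncorrected potential.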